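A: How high is the barrier of `O=c1o[cH:4][cH:5][cH:1][cH:3]1.FC(F)(F)[CH:9]=[CH2:2]>>O=C1O[C@@H:4]2[CH:5]=[CH:1][C@H:3]1[CH2:2][C@@H:9]2C(F)(F)F`, and how far does that number shift from one level of theory to another?

B: Let us start with the bonds that have to be made. C3-C2 forms and C4-C9 forms, and no bond breaks outright. C3 is the ring carbon next to the carbonyl carbon, and C4 is the ring carbon next to the ring oxygen. On the other molecule, C2 is the methylene end of the alkene and C9 is the carbon that bears the trifluoromethyl group. C2-C9 drops to a single bond. In the old ring, C3-C1 and C5-C4 each drop to a single bond, while C1-C5 rises to a double bond. C3, C2, C9, C4, C5 and C1 now form a six-membered ring. As drawn, from left to right, this step is a Diels-Alder reaction of a 2-pyrone with an alkene.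

The saddle point of this step and the minima on both sides were optimised at B3LYP-D3(BJ)/def2-SVP. Every other level here is a single point on those geometries. To begin, here the level is B3LYP-D3(BJ)/def2-SVP in the gas phase, energies are told in electronic energy and a barrier is measured from the separated molecules, save where something else is named.

That leaves three open questions. What does going to each other level do to the barrier? How high is the barrier at each of them? And what does each level give for the reaction energy?

The shifts come first, one level at a time. From B3LYP-D3(BJ)/def2-SVP to M06-2X/6-31G(d)//B3LYP-D3(BJ)/def2-SVP the barrier, counted from the separated molecules, moves by 0.2 kcal/mol: the two values count as about the same; both barriers are in electronic energy in the gas phase. The next level has a different name and a different basis set. From B3LYP-D3(BJ)/def2-SVP to ωB97M-V/def2-TZVP//B3LYP-D3(BJ)/def2-SVP the barrier, counted from the separated molecules, rises by 5.1 kcal/mol; both barriers are in electronic energy in the gas phase. Then comes the last of the single points. From B3LYP-D3(BJ)/def2-SVP to ωB97X-D/6-311+G(d,p)//B3LYP-D3(BJ)/def2-SVP the barrier, counted from the separated molecules, rises by 6.1 kcal/mol; both barriers are in electronic energy in the gas phase.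

Now for the barriers themselves, with the levels taken in the same order. In the calculation, on the geometries optimised at B3LYP-D3(BJ)/def2-SVP, the saddle point's and those of the minima on both sides, the barrier in electronic energy above the separated molecules in the gas phase comes to 16.1 kcal/mol at B3LYP-D3(BJ)/def2-SVP, 16.3 kcal/mol at M06-2X/6-31G(d), 21.2 kcal/mol at ωB97M-V/def2-TZVP and 22.2 kcal/mol at ωB97X-D/6-311+G(d,p).

The reaction energies remain, and they take the same order of levels. The step comes out with a -28.1 kcal/mol reaction energy between the separate, relaxed molecules of the two sides, in electronic energy at B3LYP-D3(BJ)/def2-SVP in the gas phase. The first single point brings a -35.4 kcal/mol reaction energy between the separate, relaxed molecules of the two sides, in electronic energy at M06-2X/6-31G(d)//B3LYP-D3(BJ)/def2-SVP in the gas phase. The second has a -31.7 kcal/mol reaction energy between the separate, relaxed molecules of the two sides, in electronic energy at ωB97M-V/def2-TZVP//B3LYP-D3(BJ)/def2-SVP in the gas phase. The third has a -30.8 kcal/mol reaction energy between the separate, relaxed molecules of the two sides, in electronic energy at ωB97X-D/6-311+G(d,p)//B3LYP-D3(BJ)/def2-SVP in the gas phase.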